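In `O=C(c1ccc([C:7]#[N+:1][S-:3])cc1)C(F)(F)F.[CH:8]#[CH:9]>>O=C(c1ccc(-[c:7]2[n:1][s:3][cH:9][cH:8]2)cc1)C(F)(F)F`, two bonds have to be made, C7-C8 and S3-C9, and two triple bonds, C7-N1 and C8-C9, have to become double bonds in a Kekulé drawing of the product. As drawn, from left to right, this step is a 1,3-dipolar cycloaddition of a nitrile sulfide to an alkyne. The nitrile sulfide unit of `O=C(c1ccc([C:7]#[N+:1][S-:3])cc1)C(F)(F)F` is a chain of three atoms: C7, N1 and S3. C7 carries a benzene ring and is triple-bonded to N1. N1 bears a formal plus charge. S3, at the end of the chain, bears a formal minus charge and has N1 as its one neighbour. The benzene ring is substituted at two opposite positions: one holds C7, the other a trifluoroacetyl group, which is a ketone carbonyl with a trifluoromethyl group on it. The carbonyl group and the three fluorines take part in none of the bonds that change. The other molecule, `[CH:8]#[CH:9]`, is acetylene: two carbons, C8 and C9, joined by a triple bond, with one hydrogen on each and no other group. Its two ends are alike as drawn; the labels name which carbon goes to which end of the chain. C7 and S3 are the ends that take up the alkyne, and N1, in the middle, gains no new partner. New in `O=C(c1ccc(-[c:7]2[cH:8][cH:9][s:3][n:1]2)cc1)C(F)(F)F` is a five-membered ring of C7, N1, S3, C9 and C8. C7 now bears the benzene ring, N1 and C8; S3 bears N1 and C9; C8 and C9 each keep their hydrogen. The formal charges are gone, and the trifluoroacetyl group stands unchanged on the benzene ring. In this class two molecules meet at the saddle point; level, geometries and harmonic frequencies: B3LYP-D3(BJ)/def2-SVP, gas phase; both barriers count from the separated molecules. The energy that vibrations keep at absolute zero, the zero-point energy, differs between starting point and saddle point: that difference is added. A correction of +0.7 kcal/mol leads from 6.2 kcal/mol in electronic energy to 6.9 kcal/mol with zero-point energy. 337 reactions counted for the class: a median correction of +0.5 kcal/mol, four in five between +0.3 kcal/mol and +0.8 kcal/mol. What to try on a further reaction of the class: add 0.5 kcal/mol, allow a margin of 0.3 kcal/mol; at least four cases in five stayed inside that. Here: 6.2 kcal/mol plus 0.5 kcal/mol makes 6.7 kcal/mol, against 6.9 kcal/mol computed: 0.2 kcal/mol apart, inside the margin.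

How often such an estimate holds was counted on some computed cases of the class; for further cases it may hold less often.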